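Look first at which groups sit on the reacting atoms in `C=[CH:5][C:1](N)=O.C[CH:8]=[C:4](O)O>>C=[CH:5][CH:8](C)[C:4](O)(O)[C:1](N)=O`. On the left, C1 is a carbonyl carbon that also carries an amino group, and C5 is the alkene carbon bonded to it, with a methylene end on its other side. In the second partner, C4 carries two hydroxyl groups and C8 carries a methyl group and a hydrogen, with a double bond between those two carbons. On the right, C5 keeps its methylene end but is now bonded to C8, and the carbonyl carbon C1 now sits on C4. So C4-C1 forms, C8-C5 forms, C1-C5 breaks, and C4-C8 drops to a single bond. Read across the arrow, the C4-C8 unit has been pushed into an existing carbon-carbon bond, and all the changes lie among the same four carbons.

From these structures alone, one would expect no easy route, because no simple pericyclic pattern would be open to three bonds changing around four centres. The forecaster reasoned that the two hydroxyl groups would make C8 the electron-rich end and let C4 carry positive charge comfortably. It reasoned that negative charge at C5 would be stabilised by the groups around that carbon. The forecaster therefore expected C8-C5 to change before C4-C1. It reasoned that the carbonyl carbon would then slide across from C5 to C4, with C1-C5 breaking and C4-C1 forming nearly in concert. The forecaster concluded that the path would run in two stages through one saddle. The forecaster judged that the transition state would be central. The forecaster argued that the four-centre geometry and the cost of separating charge would set the height of the barrier, and it thought the hydroxyl and amide stabilisation would offset only part of that cost.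

Now follow the path itself. Unless something else is named, an energy here is an electronic energy at B3LYP-D3(BJ)/def2-SVP in the gas phase, and a barrier is counted from the complex of the two partners. Bond orders are Wiberg bond orders in the IAO basis. In the calculation the reacting atoms form a ring of four atoms at the transition state. Three distances in that ring are worth watching all the way along: C4-C1, C8-C5 and C1-C5. Take a point near the start of the stretch. 3% into the stretch of the path in which the bonds change, the electronic energy at B3LYP-D3(BJ)/def2-SVP in the gas phase stands at 40.0 kcal/mol above the complex of the two partners; C4-C1 is 2.23 Å long (bond order 0.11), C8-C5 is 2.40 Å long (0.05), C1-C5 is 1.48 Å long (1.01).

Where is the top of the climb? The transition state comes at 48% of the stretch of the path in which the bonds change. The blind forecast that the transition state would be central holds: judged by how far the bond changes have come, the transition state is central. And how high is that top? The climb comes to an 83.1 kcal/mol barrier in electronic energy above the complex of the two partners at B3LYP-D3(BJ)/def2-SVP in the gas phase. Beside it stands an 82.0 kcal/mol barrier in electronic energy above the complex of the two partners at ωB97M-V/def2-TZVP//B3LYP-D3(BJ)/def2-SVP in the gas phase. On the height, the blind forecast of 40.0 kcal/mol for the barrier in electronic energy above the complex of the two partners at B3LYP-D3(BJ)/def2-SVP in the gas phase came out 43.1 kcal/mol too low.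

Next look at C1 itself, the atom that carries both C4-C1 and C1-C5 in the ring, at a point just over the top. 50% into the stretch of the path in which the bonds change, the electronic energy at B3LYP-D3(BJ)/def2-SVP in the gas phase stands at 83.0 kcal/mol above the complex of the two partners; C4-C1 is 1.64 Å long (bond order 0.75), C8-C5 is 2.07 Å long (0.38), C1-C5 is 1.64 Å long (0.76). At 50% of that stretch the path is not yet at its end: the energy there lies 94.0 kcal/mol above the minimum at the product end of the path. The calculation gives a -11.0 kcal/mol reaction energy in electronic energy between the minima at the two ends of the path at B3LYP-D3(BJ)/def2-SVP in the gas phase.

Do the bonds change together or one after the other? C4-C1 is half changed at 32% of the stretch of the path in which the bonds change, and C8-C5 is half changed at 56% of that stretch. C1-C5 is half changed at 65% of that stretch. So C1-C5 breaking lags further behind C4-C1 forming than in the forecast, which had them nearly in concert. At the saddle point itself, C4-C1 is further along than C8-C5 at the transition state. The blind forecast that C8-C5 would change before C4-C1 along the path does not hold: along the path C4-C1 changes before C8-C5. As for the overall shape of the path, the forecast that the path would run in two stages does not hold: the path runs in one stage.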